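`COC(=O)[C@H:8]1O[CH2:4][CH:3]=[CH:6]1`

Which bonds change in this step, and what barrier does it carry? C8 carries the methyl ester group and the hydrogen H8, and it is bonded to the ring oxygen and to the alkene carbon C6. C4, on the other side of that oxygen, is a methylene carbon bearing H4 and another hydrogen, and it is bonded to the alkene carbon C3. The reaction as drawn is `COC(=O)[C@H:8]1O[CH2:4][CH:3]=[CH:6]1>>COC(=O)[c:8]1o[cH:4][cH:3][cH:6]1.[H][H]`. The step drawn here, read from left to right, is a loss of dihydrogen from a five-membered ring (a 1,4-elimination across the ring).

The reactant `COC(=O)[C@@H:8]1[CH:6]=[CH:3][CH2:4]O1` has a ring of four carbons and one oxygen, and its one ring double bond is C6-C3. C8 is a stereocentre as drawn. C4 has no substituent beyond its two hydrogens, and C3 and C6 bear one hydrogen each. The two reacting hydrogens therefore stand on the two ring carbons joined to oxygen. H8-C8 breaks and C4-H4 breaks. H8-H4 forms, and this one new bond makes up the second product, dihydrogen, `[H][H]`. Within the ring, C6-C3 drops to a single bond, C8-C6 rises to a double bond, and C3-C4 rises to a double bond. The ring oxygen stays bonded to both of its carbons, and the ester group stays whole. The organic product is the furan ester `COC(=O)[c:8]1[cH:6][cH:3][cH:4]o1`: C8 now bears the ester group and no hydrogen, C4 bears one hydrogen, and the stereocentre is gone.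

On geometries from B3LYP-D3(BJ)/def2-SVP throughout: electronic energies in the gas phase, with barriers from the reactant at its lowest located minimum. This step's barrier reads 49.9 kcal/mol at B3LYP-D3(BJ)/def2-SVP and 53.4 kcal/mol at ωB97M-V/def2-TZVP, a move by +3.5 kcal/mol. Over 149 steps of the class, computed alike, that change has a median of +2.8 kcal/mol; its middle eight tenths run from +2.2 kcal/mol to +3.6 kcal/mol: this step lies inside that span. Add the class's median to a barrier at B3LYP-D3(BJ)/def2-SVP: in eight of ten or more of these steps the sum lay within 0.8 kcal/mol of the barrier at ωB97M-V/def2-TZVP; on a next step of the class allow for as much. This step's own sum, 52.7 kcal/mol, misses its barrier at ωB97M-V/def2-TZVP by 0.7 kcal/mol: within the allowance.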